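`COC(=O)[N-:8][N+:2](C)=[CH2:1].C/[CH:3]=[CH:4]/C=O>>COC(=O)[N:8]1[N:2](C)[CH2:1][C@@H:3](C)[C@@H:4]1C=O`

`COC(=O)[N-:8][N+:2](C)=[CH2:1].C/[CH:3]=[CH:4]/[N+](=O)[O-]>>COC(=O)[N:8]1[N:2](C)[CH2:1][C@@H:3](C)[C@@H:4]1[N+](=O)[O-]`

The pair shown is made of two reactions of a single class: from left to right as drawn, a 1,3-dipolar cycloaddition of an azomethine imine to an alkene each time.

The single change between the two structures is the group on C4: a formyl group in the formyl member, a nitro group in the nitro member. The left-hand side of each reaction holds two separate molecules. One is the same in both members: an azomethine imine whose methylene end, C1, is double-bonded to N2, which carries a methyl group and a positive formal charge; N2 is joined to N8, which carries a methoxycarbonyl group and a negative formal charge. The other is an alkene with the double bond C3-C4, a methyl group on C3 and the varied group on C4. The right-hand side of each reaction is one molecule containing a five-membered ring. Its ring atoms are N8, N2, C1, C3 and C4. Two new bonds close this ring: C1-C3 forms and N8-C4 forms. C1-N2 drops to a single bond, and C3-C4 drops to a single bond. The formal charges on N2 and N8 are gone. On the left-hand side, the formyl or nitro group stands on the alkene carbon C4; on the right-hand side, it stands on the ring carbon C4, bonded to N8. In each member the group therefore sits directly on an atom whose bonds change.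

A difference of 1.0 kcal/mol or less is too close to call; above that, the lower reaction energy is the more negative or less positive one; one definition serves both members: right-hand side less left-hand side, taken between the separate, relaxed molecules of the two sides; the four reaction energies are electronic energies, computed at B3LYP-D3(BJ)/def2-SVP; structures are not part of the comparison: reactants and products are the gas-phase ones in both media.

In the gas phase, -45.3 kcal/mol is computed as the reaction energy of the formyl member, -52.5 kcal/mol as that of the nitro member, so that the nitro member lies 7.2 kcal/mol lower.

The formyl member has a reaction energy of -40.2 kcal/mol in a conductor-like polarizable continuum model of acetonitrile, the nitro member one of -46.8 kcal/mol: a difference of 6.6 kcal/mol, and the nitro member lies lower.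

On paper, the nitro member's reaction forwards and the formyl member's backwards add up to an exchange, whose energy is the nitro member's reaction energy less the formyl member's.

Putting the conductor-like model of acetonitrile in place of the gas phase shifts the formyl member's reaction energy by +5.1 kcal/mol and the nitro member's by +5.7 kcal/mol; the difference was -7.2 kcal/mol and becomes -6.6 kcal/mol: a change of 0.6 kcal/mol.

For 113 pairs from 146 reactions of the class, the median shift of a reaction energy is 4.2 kcal/mol in size, the median change of a difference 1.0 kcal/mol; eight in ten differences change by 1.7 kcal/mol or less; of 82 pairs with a lower member in the gas phase, that member is still the lower in the conductor-like model of acetonitrile in 71, the other one in 1, and the call is too close in 10; this pair was itself counted.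

For a pair of the class that was not counted, the difference in the gas phase is kept as the estimate in the conductor-like model of acetonitrile, with 1.7 kcal/mol either way covering eight cases out of ten; of the 82 ranked pairs the ranking survives in 71; single reaction energies are shifted at least twice as much, 4.2 kcal/mol against 1.0 kcal/mol in the median; agreement between the two settings is counted; the accuracy of the continuum model is a separate matter.

This pair: a change of 0.6 kcal/mol in the difference, within the 1.7 kcal/mol that covers eight pairs in ten; in the gas phase as in the conductor-like model of acetonitrile, the lower reaction energy belongs to the nitro member.

How often such an estimate holds was counted on some computed cases of the class; for further cases it may hold less often.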